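Which bonds have to be made and broken in `C[C@@H:6]1[CH2:7][C:3](Br)=[N:5]1>>C/[CH:6]=[N:5]/[C:3](Br)=[CH2:7]`? Walk round the four-membered ring and compare it with the open chain on the right. C7-C6 breaks. C7-C3 rises to a double bond, N5-C6 rises to a double bond, and C3-N5 drops to a single bond. No bond forms between atoms that were apart.

The step drawn here, read from left to right, is a four-electron ring opening of a 1-azetine.

What sits on these atoms? C6 carries the methyl group, C7 is a methylene, and C3 carries the bromine. So the bond that has to go joins the methyl-bearing carbon to the methylene. That leaves you three questions. How long is C7-C6 at the saddle point, how far have the bonds moved, and what does it all cost?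

Start with the stretch. The optimised structures have C7-C6 measuring 1.56 Å at the reactant end of the path and C7-C6 measuring 2.14 Å at the transition state.

Now for the bonding: by bond order is meant the Wiberg bond order in the IAO basis, by charge the IAO charge, at B3LYP-D3(BJ)/def2-SVP. What remains of the breaking bond? The saddle point has a bond order of 0.54 for C7-C6 at the transition state, and C7-C6 stands at 47% of its change in bond order. And the other three bonds? The calculation shows a bond order of 1.34 for C7-C3, a bond order of 1.29 for N5-C6 and a bond order of 1.56 for C3-N5.

Where between the two ends does the saddle point lie? The transition state is central, and the path has a single stage.

What happens to the charge at the two carbons that part company? Take the methylene end, with -0.29 e on C7 at the reactant end of the path and -0.36 e on C7 at the transition state. The methyl-bearing end has 0.04 e on C6 at the reactant end of the path and 0.08 e on C6 at the transition state.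

How high is the climb? Energies are given in electronic energy at ωB97M-V/def2-TZVP//B3LYP-D3(BJ)/def2-SVP in the gas phase, unless something else is named, and a barrier is counted from the minimum at the reactant end of the path. The climb comes out as a barrier of 35.6 kcal/mol in electronic energy above the minimum at the reactant end of the path at ωB97M-V/def2-TZVP//B3LYP-D3(BJ)/def2-SVP in the gas phase.

And where does the step end? The open chain arrives with a reaction energy of -0.3 kcal/mol in electronic energy between the minima at the two ends of the path at ωB97M-V/def2-TZVP//B3LYP-D3(BJ)/def2-SVP in the gas phase.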